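`CC(O)(C[CH:1](C)O)[C:6](=O)[OH:3]`

The ring of atoms in which the bonds change has four members at the saddle point, C1, C6, O3 and H1, and they belong to the reaction `CC(O)(C[CH:1](C)O)[C:6](=O)[OH:3]>>CC1(O)C[C:1](C)(O)[C:6]1=O.[OH2:3]`. Sorted by what happens to the bonds, this step stands with steps that start from one molecule, from two public data sets, recomputed at one level, in which likewise a carbon-carbon bond forms, a hydrogen-oxygen bond forms, a carbon-hydrogen bond breaks and a carbon-oxygen bond breaks. Membership goes by the changing bonds and by which of them share an atom, not by what else the molecule bears; the largest member has 10 non-hydrogen atoms.

The reactant `C[CH:1](O)CC(C)(O)[C:6](=O)[OH:3]` is an open-chain carboxylic acid with two further hydroxyl groups on its carbon chain. C6 is the carboxyl carbon: it carries the carbonyl oxygen, the acid hydroxyl group with O3, and a tertiary carbon. That tertiary carbon bears a methyl group and a hydroxyl group, and a methylene group links it to C1. C1 is a secondary alcohol carbon, with a methyl group, a hydroxyl group, the methylene group and H1 on it. Along the chain, two carbons stand between C1 and C6. O3 already bears one hydrogen of its own, and H1 is the single hydrogen on C1.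

Four bonds change in this step: C1-H1 breaks, C6-O3 breaks, C1-C6 forms and O3-H1 forms. The new bond C1-C6 closes a four-membered carbon ring in `CC1(O)C[C:1](C)(O)[C:6]1=O`, a cyclobutanone built from C1, C6, the methylene carbon and the tertiary carbon. C1 now bears C6 in place of H1, and C6 is a ketone carbon between two ring carbons. O3, with the former H1 and its own hydrogen, is the water molecule `O`.

B3LYP-D3(BJ)/def2-SVP for energies, geometries and harmonic frequencies alike, an ideal gas at 298.15 K and 1 atm; in this class one molecule passes through the saddle point, and barriers count from the minimum at the reactant end of the path. Zero-point energy, thermal enthalpy and entropy all change on the way up; the first two changes, and minus the temperature times the third, make the electronic barrier a free energy of activation. This step has an electronic barrier of 88.1 kcal/mol; in free energy it stands at 84.1 kcal/mol: a correction of -4.0 kcal/mol. Four in five of 34 counted steps of the class show a correction from -6.7 kcal/mol to -3.3 kcal/mol, median -4.8 kcal/mol; this step's correction lies inside that range. To estimate a further step of this class, take 4.8 kcal/mol off its electronic barrier and expect to be within 1.9 kcal/mol, as for at least four in five counted steps. For this step the median correction gives 83.3 kcal/mol, the computed barrier 84.1 kcal/mol: a gap of 0.8 kcal/mol, inside the margin.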